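Bonds to make and break, by atom label, off this drawing: `COC(=O)C[C:6](/[CH:9]=[N:1]/C)=[N+:5]=[N-:2]>>COC(=O)C[c:6]1[cH:9][n:1](C)[n:2][n:5]1`. The step drawn here, read from left to right, is a ring closure of an alpha-diazoimine to a 1,2,3-triazole. N1-N2 is the one bond that forms, and nothing breaks outright. Bonds already in place change character as they become part of the aromatic ring: C9-C6, N1-C9, C6-N5 and N5-N2. The reactant is an open chain with C6 as the branch point. C6 carries three things: the diazo group through N5, the imine carbon C9, and a methylene that leads on to a methyl ester. The diazo group is drawn with double bonds from C6 to N5 and from N5 to N2, a formal plus charge on N5 and a formal minus charge on N2. N2 is the terminal atom of that unit and has N5 as its sole neighbour. C9 carries one hydrogen and a double bond to N1. N1 carries the methyl group, so the two ends of the chain that have to meet are N1 and N2, separated by C9, C6 and N5 along the backbone. C9-C6 is a plain single bond in the reactant and gains double-bond character in the product. N1-C9, C6-N5 and N5-N2, all drawn double in the reactant, end up as ring bonds. The new N1-N2 bond closes a five-membered ring of C6, C9, N1, N2 and N5, and both formal charges are gone. In that ring N1 bears the methyl group and C9 its hydrogen, N2 and N5 are bare ring nitrogens, and C6 bears the methylene with the ester group. Both barriers are electronic energies in the gas phase, counted from the reactant at its lowest located minimum, on geometries from B3LYP-D3(BJ)/def2-SVP. The barrier of this step: 13.2 kcal/mol at M06-2X/def2-TZVP; 10.6 kcal/mol at ωB97M-V/def2-TZVP; the move, -2.6 kcal/mol. The class's own record, 64 steps computed alike: a median move of -2.4 kcal/mol, eight of ten from -3.0 kcal/mol to -1.9 kcal/mol: this step lies inside that span. A next step of this class computed alike: its barrier at M06-2X/def2-TZVP plus the class's median, give or take 0.6 kcal/mol, is what to expect at ωB97M-V/def2-TZVP: it held in eight of ten or more of these steps. Tried on this step: 10.8 kcal/mol expected, 10.6 kcal/mol found at ωB97M-V/def2-TZVP: off by 0.2 kcal/mol, inside the allowance.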